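`CC(C)[C@H]1[C@H]([N+](=O)[O-])[C@H:4]2[CH:9]=[N:2][C@@H:1]1[N:6]=[N:5]2`

Take the drawing of the bicyclic reactant and start at its two bridgeheads, C4 and C1. Each carries one hydrogen. The nitro group stands on the ring carbon next to C4, and the isopropyl group stands on the ring carbon next to C1; neither group sits on C4 or C1 itself. Three bridges join the bridgeheads. N5 and N6 make up one of them, linked by a double bond, with N5 on C4 and N6 on C1. C9 and N2 make up the second, also linked by a double bond, with C9 on C4 and N2 on C1. The two substituted carbons make up the third. Here is the step as drawn: `CC(C)[C@H]1[C@H]([N+](=O)[O-])[C@H:4]2[CH:9]=[N:2][C@@H:1]1[N:6]=[N:5]2>>CC(C)[C@H]1[C@H]([N+](=O)[O-])[CH:4]=[CH:9][N:2]=[CH:1]1.[N:5]#[N:6]`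

The step drawn here, read from left to right, is a retro-Diels-Alder loss of dinitrogen from the bicyclic adduct of an azine and an alkene.

Now compare the two sides of the arrow. C4-N5 breaks and N6-C1 breaks. N5 and N6 leave as `N#N`. In the ring that stays, C4-C9 rises to a double bond, C1-N2 rises to a double bond, and N2-C9 drops to a single bond. That ring is six-membered, `CC(C)[C@@H]1C=NC=C[C@H]1[N+](=O)[O-]`, and it keeps the nitro group and the isopropyl group on neighbouring carbons.

Two conventions will carry you through the numbers. By bond order is meant the Wiberg bond order in the IAO basis. Throughout, energies are given in electronic energy at B3LYP-D3(BJ)/def2-SVP in the gas phase, unless something else is named, and a barrier is counted from the minimum at the reactant end of the path.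

Keep your eye on C4-N5 and N6-C1 as you walk along the path: 5% into the stretch of the path in which the bonds change, the electronic energy at B3LYP-D3(BJ)/def2-SVP in the gas phase stands at 2.1 kcal/mol above the minimum at the reactant end of the path; C4-N5 is 1.63 Å long (bond order 0.82), N6-C1 is 1.58 Å long (0.85).

Where does the transition state lie? The transition state comes at 25% of the stretch of the path in which the bonds change.

And how high does it stand? The calculation finds a barrier in electronic energy above the minimum at the reactant end of the path at B3LYP-D3(BJ)/def2-SVP in the gas phase that comes to 6.0 kcal/mol, and beside it stands a barrier in electronic energy above the minimum at the reactant end of the path at ωB97M-V/def2-TZVP//B3LYP-D3(BJ)/def2-SVP in the gas phase that comes to 9.0 kcal/mol.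

How far have C4-N5 and N6-C1 changed at the transition state? The two breaking bonds have made 36% of their change in bond order at the transition state, on average: by that measure (under 40% early, over 60% late) it is early; where it lies on the way, in per cent of the stretch, is another measure. Along the path the bonds change in one stage.

Now look once more at C4-N5 and N6-C1: 99% into the stretch of the path in which the bonds change, the electronic energy at B3LYP-D3(BJ)/def2-SVP in the gas phase stands at 24.0 kcal/mol below the minimum at the reactant end of the path; C4-N5 is 2.58 Å long (bond order 0.04), N6-C1 is 2.45 Å long (0.06).

At 99% of that stretch the path is not yet at its end: the energy there lies 11.9 kcal/mol above the minimum at the product end of the path. For the step as a whole, the calculation gives a reaction energy of -35.9 kcal/mol in electronic energy between the minima at the two ends of the path at B3LYP-D3(BJ)/def2-SVP in the gas phase.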